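`COc1cc([C:6](CCc2ccncc2)=[O:4])cc(OC)c1OC.[RuH:3]<-1<-2<-3<-4<-5<-6(<-[cH]7[cH]5[cH]4[cH]3[cH]2[cH]71)[O]CC[NH:1]6C`

Start with what stays the same: the ring ligand on Ru3, the aromatic ring with its methoxy groups on C6, the chain ending in a pyridine ring, the methyl group on N1 and the carbon bridge from N1 to the alkoxide oxygen all come through this step untouched. Here is the step, from a ketone and a ruthenium complex to a secondary alcohol and a ruthenium amide: `COc1cc([C:6](CCc2ccncc2)=[O:4])cc(OC)c1OC.[RuH:3]<-1<-2<-3<-4<-5<-6(<-[cH]7[cH]5[cH]4[cH]3[cH]2[cH]71)[O]CC[NH:1]6C>>COc1cc([C@@H:6](CCc2ccncc2)[OH:4])cc(OC)c1OC.[Ru:3]<-1<-2<-3<-4<-56([N:1](CC[O]6)C)<-[cH]6[cH]1[cH]2[cH]3[cH]5[cH]64`. The step is the reduction of a carbonyl group by a ruthenium hydride and the amine bound beside it. Who are the actors? The ketone is C6-O4, with the aromatic ring and the chain to the pyridine ring both on C6. What sits on the metal? At the start Ru3 carries benzene and an amino alkoxide. The nitrogen N1 holds H1, and Ru3 holds the hydride H3. Both geometries and energies rest on OrbMol v2, which is a neural network potential. Which atoms move? As the drawing has it, C6-H3 and O4-H1 form, and Ru3-H3 and N1-H1 break. The drawing then gives an alcohol on C6, now a stereocentre, and an amide nitrogen N1 on Ru3.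

The drawing leaves some questions open. Do the partners meet as separate molecules? The two molecules lie together as a single complex at the start and at the end. How do they lie against each other? In the arrangement computed, the aromatic ring on C6 faces the ring ligand of Ru3. Does the path halt on the way? The path runs through to the alcohol, and it is less sure that no ion pair, with the hydride alone moved, lies on the way behind a saddle point of its own.

What about the geometry in the starting form and in the final form? No bond lengths are given for the start and the end, as too few were checked. Follow H3 first. At the top of the barrier C6-H3 is 1.22 Å, and Ru3-H3 is 1.96 Å at the top of the barrier. Now follow H1. N1-H1 is 1.11 Å at the top of the barrier, and O4-H1 reads 1.45 Å at the top of the barrier. How straight are the paths of these travelling hydrogens? The angle Ru3-H3-C6 measures 147° at the top of the barrier, and the angle N1-H1-O4 is 170° at the top of the barrier. What of the bonds that stay? O4-C6 measures 1.32 Å at the top of the barrier, and at the top of the barrier Ru3-N1 reads 2.11 Å. Where does that leave the transfer? At the transition state the hydride lies nearer to carbon than to the metal but still bridges both, and the proton is on the move.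

You have the shape; now for the energies. OrbMol v2 was fitted to ωB97M-V/def2-TZVPD; a small network trained at this level on like steps corrected its electronic energies. What does the climb cost? The zero is the starting form, with gas-phase electronic energy. The step has to cross a 10.9 kcal/mol barrier. Only one starting arrangement and conformer of the partners was followed. And where does it finish? The end lies at -0.4 kcal/mol against the start, which counts as level. Keep this in mind as you read both figures: the electronic energies include no zero-point energy, and a hydrogen moves in this step.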